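`C/[N+:9]([O-:4])=[CH:8]/c1cccs1.N#CC[CH:7]=[CH2:5]`

Five atoms make up the ring in which the bonds change: C8, N9 and O4 of the nitrone, and C7 and C5 of the alkene. The step as drawn is `C/[N+:9]([O-:4])=[CH:8]/c1cccs1.N#CC[CH:7]=[CH2:5]>>C[N:9]1[O:4][CH2:5][C@@H:7](CC#N)[C@H:8]1c1cccs1`. The step drawn here, read from left to right, is a 1,3-dipolar cycloaddition of a nitrone to an alkene. In the nitrone, N9 carries a methyl group and the positive formal charge, O4 carries the negative formal charge, and C8 bears the thiophene ring. In the alkene, C7 bears the cyanomethyl group and C5 is the methylene end. Two bonds form, C8-C7 and O4-C5. C8-N9 drops to a single bond, and so does C7-C5. The drawn ring runs from N9 to O4, from O4 to C5, from C5 to C7, from C7 to C8 and from C8 back to N9. The methyl group stays on N9, the thiophene ring stays on C8, and the cyano group stands outside the ring. The drawn ring has no formal charges. The transition state has the exo shape, with the cyanomethyl group as the reference group.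

The setting, unless another is named: electronic energy, B3LYP-D3(BJ)/def2-SVP, the gas phase, with a barrier measured from the complex of the two partners. The bond orders are of Wiberg's kind, in the IAO basis and the charges are IAO charges. On the climb, the atom pairs to look at are C8 with C7 and O4 with C5. The point at 27% of the stretch of the path in which the bonds change has an electronic energy at B3LYP-D3(BJ)/def2-SVP in the gas phase of 14.2 kcal/mol above the complex of the two partners, with 2.51 Å for C8-C7 (bond order 0.12), 2.26 Å for O4-C5 (0.16). Where does the transition state lie? The transition state lies at 55% of the stretch of the path in which the bonds change. For the saddle point, the calculation finds a barrier that comes to 21.2 kcal/mol in electronic energy above the complex of the two partners at B3LYP-D3(BJ)/def2-SVP in the gas phase. Beside it stands a barrier that comes to 23.4 kcal/mol in electronic energy above the complex of the two partners at ωB97M-V/def2-TZVP//B3LYP-D3(BJ)/def2-SVP in the gas phase. How far have the forming bonds come at this saddle point? The two forming bonds have made 45% of their change in bond order at the transition state, on average: by that measure (under 40% early, over 60% late) it is central; where it lies on the way, in per cent of the stretch, is another measure. Which has come further there, C8-C7 or O4-C5? O4-C5 and C8-C7 are about equally far along at the transition state. Do the two bonds change together along the whole path, or one after the other? Along the path O4-C5 and C8-C7 change together. At which place in the stretch does each bond reach the midpoint of its change? C8-C7 has made half of its change by 60% of the stretch of the path in which the bonds change, and O4-C5 has made half of its change by 57% of that stretch. The path runs in one stage.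

On the descent, C8-C7 and O4-C5 stay in view. The point at 97% of the stretch of the path in which the bonds change has an electronic energy at B3LYP-D3(BJ)/def2-SVP in the gas phase of 3.4 kcal/mol below the complex of the two partners, with 1.70 Å for C8-C7 (bond order 0.88), 1.55 Å for O4-C5 (0.88). At 97% of that stretch the path is not yet at its end: the energy there lies 7.1 kcal/mol above the minimum at the product end of the path. The calculation gives a -10.5 kcal/mol reaction energy in electronic energy between the minima at the two ends of the path at B3LYP-D3(BJ)/def2-SVP in the gas phase.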